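`CC(C)/[CH:1]=[S+:9]/[O-:7].FC(F)(F)[C:2]#[CH:5]>>CC(C)[C@H:1]1[S:9][O:7][CH:5]=[C:2]1C(F)(F)F`

`Cc1ccc(/[CH:1]=[S+:9]/[O-:7])cc1.FC(F)(F)[C:2]#[CH:5]>>Cc1ccc([C@H:1]2[S:9][O:7][CH:5]=[C:2]2C(F)(F)F)cc1`

The two reactions drawn here belong to one class: read from left to right, each is a 1,3-dipolar cycloaddition of a sulfine (a thiocarbonyl oxide) to an alkyne.

The single change between the two structures is the group on C1: isopropyl in the isopropyl member, 4-methylphenyl in the 4-methylphenyl member. That group sits directly on C1, a reacting atom that picks up a new bond. In the isopropyl member, C1 is attached to the branching carbon that carries two methyl groups. In the 4-methylphenyl member, C1 is attached to a benzene ring carbon, and the methyl group sits at the opposite ring position, further off from the reacting atoms.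

The sulfine in both members: C1 carries one hydrogen plus the varied group and is double-bonded to S9. S9 has a formal plus charge and holds O7, which has a formal minus charge. The partner is the same terminal alkyne in both: C5 carries a hydrogen and is triple-bonded to C2, and C2 carries a trifluoromethyl group.

Bonds, same for both members: two bonds form, C1-C2 and O7-C5. None breaks as drawn. C1-S9 drops to a single bond and C2-C5 drops to a double bond. The formal charges on S9 and O7 are gone in the drawn products.

Each product is a five-membered ring running C1, C2, C5, O7, S9 and back to C1, with the varied group still on C1 and the trifluoromethyl group on C2.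

Each structure is the one optimised at B3LYP-D3(BJ)/def2-SVP, whatever the level of its energy; the numbers compared are electronic energies in the gas phase; a gap is called only where it is larger than 1.0 kcal/mol; both members' barriers are counted from the separated molecules.

The barriers at B3LYP-D3(BJ)/def2-SVP are 5.0 kcal/mol for the isopropyl member and 4.3 kcal/mol for the 4-methylphenyl member; with 0.7 kcal/mol between the two, the barriers are too close to call.

The isopropyl member's barrier stands at 14.6 kcal/mol and the 4-methylphenyl member's at 13.0 kcal/mol at B3LYP-D3(BJ)/def2-TZVP: the two lie 1.6 kcal/mol apart, and the 4-methylphenyl member has the lower barrier.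

The isopropyl member's barrier moves by +9.6 kcal/mol from B3LYP-D3(BJ)/def2-SVP to B3LYP-D3(BJ)/def2-TZVP, the 4-methylphenyl member's by +8.7 kcal/mol: the gap (the 4-methylphenyl member's barrier less the isopropyl member's) goes from -0.7 kcal/mol to -1.6 kcal/mol and so moves by 0.9 kcal/mol.

For the 562 pairs counted in this class, which 457 reactions make up, a gap moves by 0.6 kcal/mol in the median where a barrier moves by 8.1 kcal/mol (sizes alone), and by 1.0 kcal/mol or less in eight pairs of ten; the order that is called at B3LYP-D3(BJ)/def2-SVP, in 276 pairs, stands at B3LYP-D3(BJ)/def2-TZVP in 217, is turned round in none and is too close to call in 59; the count takes in this pair too.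

With a further pair of the class in view, carry the gap over from B3LYP-D3(BJ)/def2-SVP to B3LYP-D3(BJ)/def2-TZVP unchanged and allow 1.0 kcal/mol, which covers eight cases of ten; against a gap's 0.6 kcal/mol, a barrier's own median move is 8.1 kcal/mol: twice as much or more; these numbers are on the change of level alone, not on how true either level is.

The gap of this pair moves by 0.9 kcal/mol, which lies within the 1.0 kcal/mol that covers eight cases of ten; the order of the two is too close to call at B3LYP-D3(BJ)/def2-SVP and called at B3LYP-D3(BJ)/def2-TZVP, with the 4-methylphenyl member the lower.

How often such an estimate holds was counted on some computed cases of the class; for further cases it may hold less often.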